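A: The forecaster had the reaction as drawn, `CC[C@:6]1(c2cccc(C#N)c2)[CH2:5][C:7](=O)[O:3]1>>CC[C:6](c1cccc(C#N)c1)=[O:3].O=[C:7]=[CH2:5]`, along with the bonds that change, the level and the medium. It had none of the calculated numbers.

B: What does the drawing offer?

A: The reactant holds a four-membered ring. C6 bears the ethyl group and the benzene ring with its cyano group, C5 is a methylene carbon, C7 is the carbonyl carbon, and O3 joins C7 to C6. C5-C6 and O3-C7 break.

A: As drawn, from left to right, this step is a [2+2] cycloreversion of a beta-lactone to a ketene and a carbonyl compound.

B: Which of the two breaking bonds was meant to stretch further?

A: The forecaster reasoned that a break at C5-C6 would put positive character on C6. That centre should draw help from the benzene ring and from O3, and the negative character should land on C5 beside C7. The forecaster judged that the cyano group would dampen the help from the ring slightly. It thought a break at O3-C7 would give a much less favourable pair of charges. It expected C5-C6 to be substantially stretched at the transition state and O3-C7 to be stretched less.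

B: And the look of that transition state?

A: The forecaster pictured one bond largely broken and the other only beginning to lengthen, and it concluded that the transition state would be central.

B: How high was the climb meant to be?

A: The forecaster reasoned that the step would be endothermic. It expected the ring to pay back its energy only in part at the transition state, and it inferred the barrier from that.

B: Now the calculation. What becomes of C5-C6?

A: The optimised ring has a C5-C6 distance of 1.55 Å at the reactant end of the path. Next comes a C5-C6 distance of 2.41 Å at the transition state. The forecast of 2.20 Å for C5-C6 was 0.21 Å too short.

B: And O3-C7?

A: Here the ring has an O3-C7 distance of 1.37 Å at the reactant end of the path. Then comes an O3-C7 distance of 1.63 Å at the transition state. The forecast of 1.85 Å for O3-C7 was 0.22 Å too long.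

B: What about the energies?

A: The level is PBE0-D3(BJ)/def2-TZVP//B3LYP-D3(BJ)/def2-SVP in the gas phase and the energies are given in electronic energy, unless something else is named; a barrier is counted from the minimum at the reactant end of the path. The calculation assigns the step a reaction energy in electronic energy between the minima at the two ends of the path at PBE0-D3(BJ)/def2-TZVP//B3LYP-D3(BJ)/def2-SVP in the gas phase that comes to 27.5 kcal/mol. With the saddle point and the minima on both sides kept as optimised at B3LYP-D3(BJ)/def2-SVP, the barrier in electronic energy above the minimum at the reactant end of the path in the gas phase comes to 48.6 kcal/mol at B3LYP-D3(BJ)/def2-SVP, 48.4 kcal/mol at B3LYP-D3(BJ)/6-31G(d), 53.8 kcal/mol at M06-2X/def2-TZVP, 54.8 kcal/mol at PBE0-D3(BJ)/def2-SVP and 52.2 kcal/mol at PBE0-D3(BJ)/def2-TZVP. The blind forecast of 49.0 kcal/mol for the barrier in electronic energy above the minimum at the reactant end of the path at PBE0-D3(BJ)/def2-TZVP//B3LYP-D3(BJ)/def2-SVP in the gas phase was 3.2 kcal/mol too low.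

B: How far have the bonds come at the saddle point?

A: The bond orders are of Wiberg's kind, in the IAO basis and the charges are IAO charges, at B3LYP-D3(BJ)/def2-SVP. The two breaking bonds carry a bond order of 0.29 for C5-C6 at the transition state and a bond order of 0.59 for O3-C7. Beside them stand a bond order of 1.37 for C5-C7 and a bond order of 1.28 for C6-O3.

B: And as progress along the way to the products?

A: C5-C6 has covered 71% of the way to its product bond order, and O3-C7 has covered 44% of the way to its product bond order. The two breaking bonds have made 57% of their change in bond order on average, with a synchronicity of 0.76 at the transition state. The path has a single stage. The blind forecast that the transition state would be central holds: the saddle point is central.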